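Start with what sits on and next to the reacting atoms in the reaction as drawn: `C[C:2]1=[C:9](c2ccoc2)[O:5][C:4](=[O:1])[C:6]1=[O:7]>>C[C:2]([C:9](c1ccoc1)=[O:5])=[C:6]=[O:7].[C-:4]#[O+:1]`. The step drawn here, read from left to right, is a loss of carbon monoxide from a furan-2,3-dione to an alpha-oxoketene. What do you see on the left? You see a five-membered ring of C2, C9, O5, C4 and C6. C2 carries a methyl group, C9 carries a furan ring attached at a beta carbon, and a carbon-carbon double bond joins C2 and C9. C4 and C6 are neighbouring carbonyl carbons, with O1 on C4 and O7 on C6, and O5 bridges C4 and C9. Which atoms leave? C4 and O1 do: O5-C4 breaks and C4-C6 breaks, the two ring bonds at C4. The pair comes away as carbon monoxide, drawn with a triple bond between C4 and O1, a negative formal charge on C4 and a positive one on O1. And what becomes of the remaining atoms? They form an open chain. O5-C9 rises to a double bond, and C9 is a ketone carbon bearing the furan ring. C2-C9 drops to a single bond. C6-C2 rises to a double bond, and C6 is the ketene carbon between C2 and O7. Barriers are told in electronic energy, at B3LYP-D3(BJ)/def2-SVP; the geometries are those optimised in the gas phase, and a solvent model enters by single-point energies on them; as its zero a barrier has the reactant at its lowest located minimum. From a conductor-like polarizable continuum model of acetonitrile to the SMD (solvation model based on density) continuum model of acetonitrile this step's barrier goes from 39.4 kcal/mol to 40.7 kcal/mol, and the shift is +1.3 kcal/mol. Looking at all 368 counted steps of this class, the barrier shifts by a median of +1.2 kcal/mol, in eight of ten steps by +0.9 kcal/mol to +1.5 kcal/mol; this step is one of the counted; it lies within that span. As for a further step of this class, to get the barrier in the SMD model of acetonitrile, add 1.2 kcal/mol to the one in the conductor-like model of acetonitrile; the margin that goes with the estimate is 0.3 kcal/mol (so far does the span reach from its median); the margin takes up the spread of the shift: how near a continuum model comes to a real solvent is another matter. With this step's own numbers the rule reads 39.4 kcal/mol plus 1.2 kcal/mol, or 40.6 kcal/mol; the calculation in the SMD model of acetonitrile gives 40.7 kcal/mol; the gap, 0.1 kcal/mol, lies inside the margin; had nothing been added, 1.3 kcal/mol would lie between the two.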